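Exam question: in the reaction `CC(=O)[N-:9][N+:1](C)=[CH2:5].CO[C:7](C)=[CH2:2]>>CO[C@:7]1(C)[CH2:5][N:1](C)[N:9](C(C)=O)[CH2:2]1`, which bonds change between which atoms, and what is the barrier of the step? As drawn, from left to right, this step is a 1,3-dipolar cycloaddition of an azomethine imine to an alkene. The azomethine imine `[CH2:5]=[N+:1](C)[N-:9]C(C)=O` is a chain of three atoms, C5, N1 and N9. C5 is a methylene end, joined by a double bond to N1. N1 bears a methyl group and a formal positive charge. N9 bears an acetyl group and a formal negative charge. The alkene `[CH2:2]=[C:7](C)OC` has a methylene end at C2, and its other alkene carbon, C7, bears a methyl group and a methoxy group. C5-C7 forms between the methylene end of the azomethine imine and that substituted carbon. N9-C2 forms between the nitrogen with the acetyl group and the methylene end of the alkene. C5-N1 drops to a single bond, and C7-C2 drops to a single bond. The product holds a new five-membered ring with two neighbouring nitrogen atoms. In this ring C7 bears the methoxy and methyl groups, N9 the acetyl group and N1 the methyl group, and neither nitrogen has a formal charge. In this class two molecules meet at the saddle point; its barriers here are measured from the separated molecules, at B3LYP-D3(BJ)/def2-SVP, gas phase, on that level's own geometries and harmonic frequencies. At absolute zero the vibrations still hold energy, the zero-point energy; its change up to the saddle point corrects the electronic barrier. In electronic energy the barrier is 14.7 kcal/mol, with zero-point energy 15.9 kcal/mol: this step's correction comes to +1.2 kcal/mol. Over 101 counted steps of the class: a median correction of +1.5 kcal/mol, +1.2 kcal/mol to +1.7 kcal/mol for four in five; this step's correction lies at the lower end of that range. Adding 1.5 kcal/mol to the electronic barrier of each of these steps gave the one with zero-point energy to within 0.3 kcal/mol in at least four cases in five: the margin to keep. Applied here the rule yields 16.2 kcal/mol, the calculation 15.9 kcal/mol; that leaves 0.3 kcal/mol, which is inside the margin.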